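Which groups sit on the reacting atoms, and what can be said before any energy is known? The acetyl member is drawn as `C[C:9]#[N+:7][CH2-:6].CC(=O)[C:5](C)=[CH2:2]>>CC(=O)[C@:5]1(C)[CH2:6][N:7]=[C:9](C)[CH2:2]1`. In `[CH2:2]=[C:5](C)C(C)=O` the double bond runs from C2, a bare methylene end, to C5, and C5 carries a methyl group and an acetyl group. The second molecule, `[CH2-:6][N+:7]#[C:9]C`, offers C6 and C9 as its two ends, with N7 between them. Two bonds form, C9-C2 and C6-C5, while C2-C5 drops to a single bond and N7-C9 drops from a triple to a double bond. The product holds a five-membered ring with one nitrogen in it. The cyclopropyl member starts from `[CH2:2]=[C:5](C)C1CC1`, with a cyclopropyl ring on C5 in place of the acetyl group. The change sits directly on an atom that gains a bond.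

From the structures alone, what should that change do? The forecaster reasoned that the dipole would act through its high-lying filled orbital, and that it would respond to how low the alkene's empty orbital lay. The acetyl carbonyl was expected to pull density out of the double bond and to lower that empty orbital. The cyclopropyl ring was thought to donate through its bent bonds and to leave the empty orbital nearly untouched. The forecaster concluded that the acetyl member would have the lower barrier and that a gap of definite size would separate the two.

A word on the energies: the setting, unless another is named: electronic energy, ωB97M-V/def2-TZVP//B3LYP-D3(BJ)/def2-SVP, the gas phase; a barrier is measured from the separated molecules. As to the order of the two members, the blind forecast that the acetyl member would have the lower barrier holds: the barrier in electronic energy above the separated molecules at ωB97M-V/def2-TZVP//B3LYP-D3(BJ)/def2-SVP in the gas phase for the acetyl member, 1.9 kcal/mol, is lower than that for the cyclopropyl member, 9.2 kcal/mol. The blind forecast of 3.5 kcal/mol for the gap by which the acetyl member would lie below the other, both barriers taken in electronic energy above the separated molecules at ωB97M-V/def2-TZVP//B3LYP-D3(BJ)/def2-SVP in the gas phase, came out 3.8 kcal/mol too small. Between the members themselves, the barrier in electronic energy above the separated molecules at ωB97M-V/def2-TZVP//B3LYP-D3(BJ)/def2-SVP in the gas phase of the cyclopropyl member lies 7.3 kcal/mol above that of the acetyl member. What does the geometry's own level give? The barrier in electronic energy above the separated molecules at B3LYP-D3(BJ)/def2-SVP in the gas phase for the acetyl member, -2.0 kcal/mol, is lower than that for the cyclopropyl member, 6.1 kcal/mol.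

A barrier alone leaves open what happens at the transition states, and that has to be looked at next. Charges are IAO charges and bond orders are Wiberg bond orders in the IAO basis, at B3LYP-D3(BJ)/def2-SVP. The transition state is early in both members. C5 carries the changed group. How far has C6-C5 come? The share of its change in bond order that C6-C5 has made at the transition state of the acetyl member, 11%, is smaller than that at the transition state of the cyclopropyl member, 23%. For the cyclopropyl member, at the transition state of the cyclopropyl member, C9-C2 and C6-C5 are about equally far along. What of C9-C2, and of the charges at the two ends of the dipole? The two members are about the same in the share of its change in bond order that C9-C2 has made, the charge on C9 and the charge on C6, all at the transition state. Where does the step end? The reaction energy in electronic energy between the separate, relaxed molecules of the two sides at ωB97M-V/def2-TZVP//B3LYP-D3(BJ)/def2-SVP in the gas phase for the acetyl member, -76.1 kcal/mol, and that for the cyclopropyl member, -76.7 kcal/mol, are about the same.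

That leaves the two carbons of the double bond. The charge on C5 at the transition state of the acetyl member, -0.09 e, is more negative than that at the transition state of the cyclopropyl member, -0.01 e. The charge on C2 at the transition state of the acetyl member, -0.25 e, is more positive than that at the transition state of the cyclopropyl member, -0.32 e. Does the charge on C2 go along with the barrier here?

In this pair the lower barrier in electronic energy above the separated molecules at ωB97M-V/def2-TZVP//B3LYP-D3(BJ)/def2-SVP in the gas phase goes with the less negative charge on C2 at the transition state.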